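Let us put the step on the board and read it slowly: `C[C@H:9]1[O:8][C:3](=O)[CH2:2][CH:6]=[C:7]1Br>>C/[CH:9]=[C:7](/Br)[CH:6]=[CH2:2].O=[C:3]=[O:8]`. We have only the drawing here, and we start with the atoms. The molecule on the left is a six-membered ring. It holds one ester group, and a bromine and a methyl group sit on neighbouring ring carbons. Going round the ring, C9 carries the methyl group and a hydrogen, and it is bonded to the ring oxygen O8. O8 is bonded to the carbonyl carbon C3, which carries the second oxygen of the ester group. Next to C3 stands C2, a methylene carbon, and C2 is bonded to C6, a carbon with one hydrogen. C6 is joined to C7 by the ring's double bond. C7 carries the bromine and is bonded back to C9.

On the right stand a diene, with the bromine still on C7 and the methyl group still on C9, and carbon dioxide, made from C3 and its two oxygens. Two bonds break, C2-C3 and C9-O8. C2-C3 joins the methylene carbon to the carbonyl carbon. C9-O8 joins the carbon with the methyl group to the ester oxygen. C2-C6 rises to a double bond. C7-C9, the bond between the carbon with the bromine and the carbon with the methyl group, rises to a double bond. O8-C3 rises to a double bond as well. C6-C7 drops to a single bond.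

As drawn, from left to right, this step is a retro-hetero-Diels-Alder loss of carbon dioxide from a 3,6-dihydro-2-pyranone to a diene.

That leaves several things open on the board. Where on the path does the transition state lie? How high is it? And do C2-C3 and C9-O8 change together or one after the other?

We need a common footing for the numbers. What follows is electronic energy at B3LYP-D3(BJ)/def2-SVP in the gas phase wherever nothing else is named, with each barrier counted from the minimum at the reactant end of the path. The bond orders are of Wiberg's kind, in the IAO basis.

We keep our eyes on the two bonds that break, C2-C3 and C9-O8. In the calculation, at 2% of the stretch of the path in which the bonds change the electronic energy at B3LYP-D3(BJ)/def2-SVP in the gas phase is 15.0 kcal/mol above the minimum at the reactant end of the path, with C2-C3 at 1.53 Å (bond order 0.94), C9-O8 at 1.61 Å (0.83).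

Next we look for the saddle point. The transition state lies at 55% of the stretch of the path in which the bonds change. Judged by how far the bond changes have come, the transition state is central. How high does that saddle point stand? The climb comes out as a 45.1 kcal/mol barrier in electronic energy above the minimum at the reactant end of the path at B3LYP-D3(BJ)/def2-SVP in the gas phase. Beside it stands a 51.5 kcal/mol barrier in electronic energy above the minimum at the reactant end of the path at ωB97M-V/def2-TZVP//B3LYP-D3(BJ)/def2-SVP in the gas phase.

Now we return to the pair of breaking bonds and to the question of their sequence. Along the path C9-O8 changes before C2-C3. At the saddle point itself we compare the same pair. At the transition state, C2-C3 is less advanced than C9-O8. Where does each of them stand in its own change? C9-O8 reaches half of its change at 42% of the stretch of the path in which the bonds change, and C2-C3 reaches half of its change at 61% of that stretch. And how many stages does the path have? The path runs in one stage.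

Beyond the saddle point we turn once more to the two links that tie the atoms of carbon dioxide to the atoms of the diene. At 98% of the stretch of the path in which the bonds change the electronic energy at B3LYP-D3(BJ)/def2-SVP in the gas phase is 23.2 kcal/mol above the minimum at the reactant end of the path, with C2-C3 at 2.34 Å (bond order 0.09), C9-O8 at 2.49 Å (0.02). At 98% of that stretch the path is not yet at its end: the energy there lies 21.9 kcal/mol above the minimum at the product end of the path. The calculation gives a reaction energy in electronic energy between the minima at the two ends of the path at B3LYP-D3(BJ)/def2-SVP in the gas phase that comes to 1.3 kcal/mol.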